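Take the groups on the reacting atoms as this drawing gives them: `Br[C:4]#[N+:5][O-:2].FC(F)(F)/[N:9]=[CH:6]/c1ccccc1>>FC(F)(F)[N:9]1[C:4](Br)=[N:5][O:2][C@H:6]1c1ccccc1`. The step drawn here, read from left to right, is a 1,3-dipolar cycloaddition of a nitrile oxide to an imine. What do you find on the left? In the nitrile oxide, O2 is bonded to N5 and N5 to C4, and a bromine atom sits on C4. The drawing puts a positive formal charge on N5 and a negative one on O2, with a triple bond between N5 and C4. Now the imine: what sits at its two reacting atoms? N9 carries a trifluoromethyl group, and C6 carries one hydrogen and a phenyl group, with a double bond between N9 and C6. Which bonds must form? Two bonds form, and you can name them from the labels: C4-N9 and O2-C6. What becomes of the multiple bonds? N9-C6 drops to a single bond, and C4-N5 becomes a double bond, the one double bond in the new ring of the product. That ring holds N9, C4, N5, O2 and C6. Where did the formal charges go? The product is drawn with none on N5 or O2. You can also read a stereocentre on the right-hand side: C6 is drawn with a defined configuration.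

All barriers rest on electronic energies from B3LYP-D3(BJ)/def2-SVP; as its zero a barrier has the separated molecules; nothing was optimised in a solvent model: the gas-phase geometries are kept, and the energy in such a model is computed on them as they are. The barrier of this step is 5.6 kcal/mol in the gas phase, 6.9 kcal/mol in a conductor-like polarizable continuum model of toluene: a change of +1.3 kcal/mol. Among the steps counted for the class, 73 in all, this change of medium moves the barrier by +1.1 kcal/mol in the median; +0.4 kcal/mol to +1.7 kcal/mol covers eight of ten steps; this step, itself counted, lies within that span. If a further step of this class is in question, its barrier in the gas phase plus 1.1 kcal/mol stands for the one in the conductor-like model of toluene; the margin that goes with the estimate is 0.7 kcal/mol (so far does the span reach from its median); no error of a continuum model is in that margin, only the spread of the shift; at 0.7 kcal/mol the margin is over half of the median's 1.1 kcal/mol: the rule says which way the barrier shifts rather than how far. This step's barrier by the rule is 5.6 kcal/mol plus 1.1 kcal/mol, which is 6.7 kcal/mol; the calculation in the conductor-like model of toluene gives 6.9 kcal/mol, so that 0.2 kcal/mol lies between the two, inside the margin; had nothing been added, 1.3 kcal/mol would lie between the two.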